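Start with the drawing: `C[c:8]1[n:1][n:2][c:7]([n:4][n:11]1)-c1ccc(C(N[C@@H]([C@@H](C)CO)C(=O)O)=O)cc1.O(C)[CH:9]=[CH2:6]>>C[C@@:8]12[N:1]=[N:2][C@@:7](c3ccc(C(=O)N[C@H](C(O)=O)[C@H](CO)C)cc3)([CH2:6][C@H:9]1OC)[N:4]=[N:11]2`. The substrate carries a six-membered ring of two carbons and four nitrogens. C7 bears the aryl ring and C8 bears a methyl group. Around the ring, N2 and N1 stand between C7 and C8 on one side, and N4 and N11 on the other. The amide on the aryl ring carries a side chain with a carboxylic acid and an alcohol, and none of those atoms are labelled. The methyl vinyl ether has C9 bearing the methoxy group and C6 as its methylene end. In the product, C7-C6 and C8-C9 are new bonds, so C6 and C9 form a bridge between C7 and C8. C6-C9 becomes a single bond. N1-N2 and N4-N11 each rise to a double bond.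

Read left to right, the step is a cycloaddition of an alkene to a tetrazine, as far as the bicycle that still holds nitrogen.

The forecaster was given the structures, the bonds that change, the method and what was asked, and no number. The forecaster reasoned that the methoxy group would push electron density onto C6 and make it the strongly nucleophilic end of the alkene. It judged that C7 would be the more electrophilic ring carbon because the aryl ring would accept charge and the methyl group on C8 would donate slightly, but that reasoning is mistaken, as a π acceptor on C7 favours nucleophilic attack at the far ring carbon, C8. The forecaster expected C7-C6 to be clearly shorter than C8-C9 at the saddle point. For the barrier, the forecaster reasoned that the donor on the alkene would bring the value down. It also thought the methyl and aryl substituents would push the value up slightly.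

The source of energies and coordinates is a neural network potential named OrbMol v2. The potential approximates ωB97M-V/def2-TZVPD. A small network trained on like steps at the potential's target DFT level corrected both geometries and energies. Numbers mean gas-phase electronic energy, measured from the isolated molecules.

Energies next. Drawn left to right, the step has a reaction energy that comes to -16.9 kcal/mol, between the isolated, relaxed molecules of both sides. For the saddle point, the computation returns a 15.8 kcal/mol barrier. The blind forecast of 10.0 kcal/mol for the barrier lies 5.8 kcal/mol under the calculated value. A single initial conformer stands behind the barrier.

Now the bonds in that one picture. GFN2-xTB yielded charges and Wiberg bond orders. The two new contacts show a C7-C6 bond order of 0.41 at the saddle point and a C8-C9 bond order of 0.26. The alkene carbons have a C6-C9 bond order of 1.43. Around C7 the ring has an N2-C7 bond order of 1.19 and a C7-N4 bond order of 1.17. Around C8 it has a C8-N1 bond order of 1.24 and a C8-N11 bond order of 1.24. The nitrogen pairs carry an N1-N2 bond order of 1.54 and an N4-N11 bond order of 1.56.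

Lengths last, one contact at a time. The optimised structures have C7-C6 measuring 1.55 Å at the product end of the path and a C7-C6 distance of 2.00 Å in the transition structure. The forecast of 2.05 Å for C7-C6 is 0.05 Å longer than the calculated value. The other new bond has C8-C9 measuring 1.56 Å at the path's end and a C8-C9 distance of 2.20 Å at the saddle. The guess of 2.50 Å for C8-C9 is 0.30 Å longer than the calculated value.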